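Two new bonds have to be made, and `F[C:7]([CH:2]=[CH2:6])=[CH2:8].C=CC(=O)[CH:5]=[CH2:4]>>C=CC(=O)[C@@H:5]1[CH2:8][C:7](F)=[CH:2][CH2:6][CH2:4]1` names their atoms: C6-C4 and C8-C5 form, and no bond breaks outright. The first molecule is an open-chain diene whose four carbons run C8, C7, C2, C6, with double bonds C7-C8 and C6-C2. C8 and C6 are its two methylene ends, and C7, an inner carbon next to C8, bears a fluorine. C2, the other inner carbon, bears a hydrogen. The second molecule is a ketone with a vinyl group on each side of its carbonyl carbon. Only one of these vinyl groups takes part: C5 is its carbon attached to the carbonyl, and C4 is its methylene end. At the same time as the new bonds appear, C7-C8, C6-C2 and C4-C5 each drop to a single bond, while C2-C7 rises to a double bond. The product has a new six-membered carbon ring. In that ring C7 carries the fluorine on the new double bond, and C5 carries the carbonyl group with its untouched vinyl group.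

Of this reaction's class 32 reactions are computed by us and summarised on a card (the numbers of one class's reactions, counted together); each is, as drawn, a Diels-Alder reaction; without exception they pair itaconic anhydride with a 1-substituted or 2-substituted open-chain diene, or a monosubstituted or 1,1-disubstituted alkene with a 2-substituted one; of each the card counts the path that puts the dienophile's carbonyl group on its double bond endo (under the diene, towards its two inner carbons) and places the carbon that bears it 1,3 to the diene's substituted carbon on the new ring. At ωB97M-V/def2-TZVP//B3LYP-D3(BJ)/def2-SVP in the gas phase, all energies are electronic; a barrier counts from the separated molecules. The card's median barrier is 17.0 kcal/mol, and eight of ten of its barriers lie between 14.7 kcal/mol and 19.2 kcal/mol. Estimating each member by the median of all the others gives a mean absolute error of 1.8 kcal/mol, and 59% of the members come out within two kcal/mol. For this reaction, left out of the count, the card says 17.3 kcal/mol. The barrier that the calculation finds for this reaction is 16.0 kcal/mol. That lies inside the span of the card's middle eight tenths. The estimate is 1.3 kcal/mol too high; this miss is smaller than the card's mean error, 1.8 kcal/mol. Of the two forming bonds the card counts, in each reaction, the shorter and the longer; at the saddle point, the shorter forming bond (C6-C4 here): between 2.03 Å and 2.13 Å in eight of ten of the card's reactions, 2.09 Å by the card's estimate, 2.03 Å in the calculation; the longer forming bond (C8-C5 here): between 2.41 Å and 2.57 Å in eight of ten of the card's reactions, 2.48 Å by the card's estimate, 2.57 Å in the calculation.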